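I start from the ring in which the bonds change, and for that I need the drawing: `FC(F)(F)/[CH:5]=[CH:2]/[CH:1]=[CH2:6].Fc1cc(F)cc(C[CH:7]=[O:9])c1>>Fc1cc(F)cc(C[C@H:7]2[CH2:6][CH:1]=[CH:2][C@H:5](C(F)(F)F)[O:9]2)c1`. At the saddle point the reacting atoms form a ring of six atoms: C6, C1, C2, C5, O9 and C7. The shape is exo. The step drawn here, read from left to right, is a hetero-Diels-Alder reaction of a diene with a heterodienophile.

Now I read the bonds off the drawing. Two bonds form: C6-C7 and C5-O9. C7-O9 drops to a single bond. C6-C1 and C2-C5 drop to single bonds. C1-C2 rises to a double bond. C5 bears the trifluoromethyl group. C7 bears the methylene link to the difluorophenyl ring.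

The saddle point and the minima on both sides were optimised at B3LYP-D3(BJ)/def2-SVP in gas phase. Every other level is a single point on those geometries. That leaves me three questions. How far does the barrier differ from level to level? How high is it at each level? What is the reaction energy at each? Energies are given in electronic energy at B3LYP-D3(BJ)/def2-SVP in the gas phase and a barrier is counted from the separated molecules, unless something else is named.

I take the shifts one at a time. I begin with the functional of the geometry's own level, on another basis set. With B3LYP-D3(BJ)/def2-SVP as the reference, B3LYP-D3(BJ)/6-31G(d)//B3LYP-D3(BJ)/def2-SVP gives a barrier, counted from the separated molecules, that is 1.2 kcal/mol lower, in electronic energy in the gas phase. Next I keep that basis set and change the functional. With B3LYP-D3(BJ)/def2-SVP as the reference, M06-2X/6-31G(d)//B3LYP-D3(BJ)/def2-SVP gives a barrier, counted from the separated molecules, that is 1.6 kcal/mol higher, in electronic energy in the gas phase. Now I keep that functional and change the basis set. With B3LYP-D3(BJ)/def2-SVP as the reference, M06-2X/def2-TZVP//B3LYP-D3(BJ)/def2-SVP gives a barrier, counted from the separated molecules, that is 6.6 kcal/mol higher, in electronic energy in the gas phase. Last, I keep that basis set and change the functional once more. With B3LYP-D3(BJ)/def2-SVP as the reference, PBE0-D3(BJ)/def2-TZVP//B3LYP-D3(BJ)/def2-SVP gives a barrier, counted from the separated molecules, that is 2.2 kcal/mol higher, in electronic energy in the gas phase.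

Now the barriers themselves, with the geometry's own level at the head and the others in the same order. Keeping the structures of the saddle point and of the minima on both sides as B3LYP-D3(BJ)/def2-SVP gave them, the barrier in electronic energy above the separated molecules in the gas phase is 19.0 kcal/mol at B3LYP-D3(BJ)/def2-SVP, 17.8 kcal/mol at B3LYP-D3(BJ)/6-31G(d), 20.6 kcal/mol at M06-2X/6-31G(d), 25.6 kcal/mol at M06-2X/def2-TZVP and 21.2 kcal/mol at PBE0-D3(BJ)/def2-TZVP.

That leaves the far end of the path, the product against the two starting molecules. I use the same order of levels. The calculation gives a reaction energy of -29.9 kcal/mol at B3LYP-D3(BJ)/def2-SVP in the gas phase, in electronic energy, between the separate, relaxed molecules of the two sides. My next entry is a reaction energy of -29.7 kcal/mol at B3LYP-D3(BJ)/6-31G(d)//B3LYP-D3(BJ)/def2-SVP in the gas phase, in electronic energy, between the separate, relaxed molecules of the two sides. Then comes a reaction energy of -36.5 kcal/mol at M06-2X/6-31G(d)//B3LYP-D3(BJ)/def2-SVP in the gas phase, in electronic energy, between the separate, relaxed molecules of the two sides. The entry behind it is a reaction energy of -29.7 kcal/mol at M06-2X/def2-TZVP//B3LYP-D3(BJ)/def2-SVP in the gas phase, in electronic energy, between the separate, relaxed molecules of the two sides. I close with a reaction energy of -31.2 kcal/mol at PBE0-D3(BJ)/def2-TZVP//B3LYP-D3(BJ)/def2-SVP in the gas phase, in electronic energy, between the separate, relaxed molecules of the two sides.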